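`CC(C)/[CH:3]=[S+:5]/[O-:6].c1cc([CH:9]=[CH2:2])co1>>CC(C)[C@H:3]1[S:5][O:6][CH2:2][C@@H:9]1c1ccoc1`

`CC(C)/[CH:3]=[S+:5]/[O-:6].C1CC1[CH:9]=[CH2:2]>>CC(C)[C@@H:3]1[S:5][O:6][CH2:2][C@H:9]1C1CC1`

Each of the two reactions drawn here, read from left to right, is a 1,3-dipolar cycloaddition of a sulfine (a thiocarbonyl oxide) to an alkene.

The two structures differ at one position: C9 of the alkene carries a 3-furyl group in the 3-furyl member and a cyclopropyl group in the cyclopropyl member. The 3-furyl group is a ring of five atoms, four carbons and one oxygen, attached to C9 through a carbon that has no bond to the ring oxygen. The cyclopropyl group is a saturated ring of three carbons. In each alkene, C9 is double-bonded to C2, an unsubstituted methylene end. The other partner, identical in both members, is the sulfine: C3 bears one hydrogen and an isopropyl group and is double-bonded to S5, which has a formal positive charge and is bonded to O6, which has a formal negative charge. In both members two bonds form, C3-C9 and O6-C2, and no bond breaks. C3-S5 drops to a single bond, and C9-C2 drops to a single bond. The varied group stands directly on C9, an atom that gains a bond to C3. Each product is a neutral saturated ring of five atoms, running C3, S5, O6, C2, C9, with the isopropyl group on C3 and the varied group on C9.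

Each structure is optimised at B3LYP-D3(BJ)/def2-SVP, and the harmonic frequencies are computed on it at the same level; a gap is called only where it is larger than 1.0 kcal/mol; the level B3LYP-D3(BJ)/def2-SVP and the gas phase apply to every barrier here; a barrier means, for both members, the height above the separated molecules; to get the zero-point-corrected energy, the harmonic vibrations' zero-point energy is added to the electronic energy. The members are compared by their exo transition states, and the endo ones are left out.

The barriers in electronic energy are 9.3 kcal/mol for the 3-furyl member and 12.2 kcal/mol for the cyclopropyl member; the gap is 2.9 kcal/mol, and the lower barrier is the 3-furyl member's.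

The 3-furyl member's barrier stands at 10.7 kcal/mol and the cyclopropyl member's at 13.7 kcal/mol in the zero-point-corrected energy: the two lie 3.0 kcal/mol apart, and the 3-furyl member has the lower barrier.

Between electronic energy and the zero-point-corrected energy the two barriers move by +1.4 kcal/mol (the 3-furyl member) and +1.5 kcal/mol (the cyclopropyl member); the cyclopropyl member's barrier less the 3-furyl member's makes a gap of +2.9 kcal/mol before the change and of +3.0 kcal/mol after, a move of 0.1 kcal/mol.

With 436 pairs of 356 reactions of this class counted, by size, the median move is 1.5 kcal/mol for a barrier and 0.1 kcal/mol for a gap, and eight gaps of ten move by 0.3 kcal/mol or less; the order that is called in electronic energy, in 297 pairs, stands in the zero-point-corrected energy in 288, is turned round in none and is too close to call in 9; this pair is among those counted.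

Turning to a further pair of the class, carry the gap over from electronic energy to the zero-point-corrected energy unchanged and allow 0.3 kcal/mol, which covers eight cases of ten; a single barrier is another matter: its median move, 1.5 kcal/mol, is at least twice the gap's, 0.1 kcal/mol; these numbers are on the change of the kind of energy alone, not on how true the harmonic treatment is.

This pair's own move of the gap, 0.1 kcal/mol, lies within the 0.3 kcal/mol that covers eight cases of ten; and the order stands: the lower barrier is the 3-furyl member's in electronic energy and in the zero-point-corrected energy.

How often such an estimate holds was counted on some computed cases of the class; for further cases it may hold less often.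

The def2-SVP basis is too small for the bonds of oxidised sulfur. With the geometries unchanged, a better level, ωB97M-V/def2-TZVP, gives electronic barriers of 20.6 kcal/mol for the 3-furyl member and 23.4 kcal/mol for the cyclopropyl member.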